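Student: Which bonds have to be made and broken in `CC(C)/[CH:6]=[S+:4]/[O-:8].Fc1ccccc1[CH:1]=[CH2:7]>>CC(C)[C@@H:6]1[S:4][O:8][CH2:7][C@@H:1]1c1ccccc1F`, and how high is the barrier of that step?

Start with the bonds. C6-C1 forms, and O8-C7 forms: those are the two new bonds. C6-S4 drops to a single bond, and C1-C7 drops to a single bond. S4-O8 is drawn as a single bond on both sides of the arrow. No bond breaks as drawn: every pair of atoms joined on the left is still joined on the right.

Now take the partners one at a time. In `CC(C)/[CH:6]=[S+:4]/[O-:8]`, C6 carries one hydrogen and an isopropyl group and is double-bonded to S4. S4 bears a formal positive charge, and O8, bonded to S4, bears a formal negative charge. C6, S4 and O8 are linked in a chain, with a carbon at one end and an oxygen at the other. In `[CH2:7]=[CH:1]c1ccccc1F`, C1 carries one hydrogen and a phenyl ring with a fluorine next to the point of attachment, and C7 is the methylene end of the double bond.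

Next, pair the ends. C6 bonds to C1, the carbon that bears the aromatic ring, and O8 bonds to C7, the methylene end. Walk around `CC(C)[C@@H:6]1[S:4][O:8][CH2:7][C@@H:1]1c1ccccc1F`: C6, S4, O8, C7, C1 and back to C6. That is a five-membered ring with sulfur and oxygen as neighbours. The formal charges on S4 and O8 are gone from the drawing. The isopropyl group stands on C6 and the fluorophenyl ring on C1, and these two carbons are neighbours in the ring. Both are stereocentres as drawn.

The whole change is one reaction step. Its transition state is endo, and there the reacting atoms form a ring of five atoms.

No structure was relaxed in a solvent: each number there rests on single points at the gas-phase geometries and is set against the gas phase; energies are electronic, at B3LYP-D3(BJ)/def2-SVP, the barrier counted from the complex of the two partners; 0.5 kcal/mol or less counts as about the same. The calculation gives this step a barrier of 15.7 kcal/mol in the gas phase. With the conductor-like model, acetonitrile raises the barrier by 0.6 kcal/mol; toluene raises it by 0.3 kcal/mol: the second counts as about the same as in the gas phase. With SMD, acetonitrile lowers the barrier by 0.1 kcal/mol; toluene lowers it by 0.2 kcal/mol: both count as about the same as in the gas phase. Between the conductor-like model and SMD the barrier differs most for acetonitrile: by 0.7 kcal/mol, SMD's being the lower. Charges are IAO charges. The labelled atoms are C1 and C7 of the alkene and C6, S4 and O8 of the other partner, and at them C6-C1 forms, O8-C7 forms, C6-S4 drops to a single bond and C1-C7 drops to a single bond. At the transition state the labelled atoms bear 0.54 e less charge, signs aside, than at the reactant end of the path. Of every 100 steps computed alike whose labelled atoms bear over 0.10 e less charge, signs aside, at the transition state, acetonitrile in the conductor-like model lowers the barrier in 31, leaves it about the same in 35 and raises it in 34: this step is one of the 34 with the higher barrier; in SMD acetonitrile leaves this step's barrier about the same. A basis as small as def2-SVP describes oxidised sulfur poorly. On the same geometries the more reliable ωB97M-V/def2-TZVP gives this step a gas-phase barrier of 24.0 kcal/mol.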